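Two bonds form in `C[CH:7]=[N+:9]=[N-:8].C/[CH:4]=[CH:6]\C=O>>C[C@@H:7]1[N:9]=[N:8][C@@H:4](C)[C@H:6]1C=O`: C7-C6 and N8-C4. Nothing is broken outright. C7-N9 drops to a single bond, and C6-C4 drops to a single bond. The first reactant is a three-atom chain of C7, N9 and N8: C7 carries a methyl group and a hydrogen, N9 bears the formal positive charge, and the terminal N8 bears the formal negative charge. In the second reactant, C4 and C6 are the two alkene carbons; C4 carries a methyl group and C6 the aldehyde group. C7 is joined to C6 and N8 to C4, so a five-membered ring closes, and the drawn product carries no formal charges. As drawn, from left to right, this step is a 1,3-dipolar cycloaddition of a diazo compound to an alkene.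

The saddle point and the minima on both sides were optimised at B3LYP-D3(BJ)/def2-SVP, and each further level is a single point on those geometries. At the saddle point the reacting atoms form a ring of five atoms, and the carbonyl group on C6 is s-trans. How high is the barrier to this ring closure, and what does each further level give for this saddle point? How far do the numbers differ from level to level?

Energies are given in electronic energy at B3LYP-D3(BJ)/def2-SVP in the gas phase and a barrier is counted from the separated molecules, unless something else is named. The calculation arrives at a barrier of 7.7 kcal/mol at B3LYP-D3(BJ)/def2-SVP in the gas phase, in electronic energy, above the separated molecules. A single point on these geometries gives a barrier of 6.6 kcal/mol at PBE0-D3(BJ)/def2-SVP//B3LYP-D3(BJ)/def2-SVP in the gas phase, in electronic energy, above the separated molecules. A second single point, with the basis set unchanged, yields a barrier of 10.6 kcal/mol at ωB97X-D/def2-SVP//B3LYP-D3(BJ)/def2-SVP in the gas phase, in electronic energy, above the separated molecules. The third level also differs in basis set, and it comes to a barrier of 10.7 kcal/mol at M06-2X/def2-TZVP//B3LYP-D3(BJ)/def2-SVP in the gas phase, in electronic energy, above the separated molecules.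

What of the step as a whole, from the two separate reactants to the ring? The optimised structures give a -31.6 kcal/mol reaction energy at B3LYP-D3(BJ)/def2-SVP in the gas phase, in electronic energy, between the separate, relaxed molecules of the two sides. The levels then come in the order used for the barriers, beginning with a -39.8 kcal/mol reaction energy at PBE0-D3(BJ)/def2-SVP//B3LYP-D3(BJ)/def2-SVP in the gas phase, in electronic energy, between the separate, relaxed molecules of the two sides. Next stands a -39.2 kcal/mol reaction energy at ωB97X-D/def2-SVP//B3LYP-D3(BJ)/def2-SVP in the gas phase, in electronic energy, between the separate, relaxed molecules of the two sides. The third single point gives a -36.4 kcal/mol reaction energy at M06-2X/def2-TZVP//B3LYP-D3(BJ)/def2-SVP in the gas phase, in electronic energy, between the separate, relaxed molecules of the two sides.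

How far does each barrier lie from the one at the level of the geometries? Taking the levels in the same order, from B3LYP-D3(BJ)/def2-SVP to PBE0-D3(BJ)/def2-SVP//B3LYP-D3(BJ)/def2-SVP the barrier, counted from the separated molecules, falls by 1.1 kcal/mol; both barriers are in electronic energy in the gas phase. For the second single point, from B3LYP-D3(BJ)/def2-SVP to ωB97X-D/def2-SVP//B3LYP-D3(BJ)/def2-SVP the barrier, counted from the separated molecules, rises by 2.9 kcal/mol; both barriers are in electronic energy in the gas phase. For the third, from B3LYP-D3(BJ)/def2-SVP to M06-2X/def2-TZVP//B3LYP-D3(BJ)/def2-SVP the barrier, counted from the separated molecules, rises by 3.0 kcal/mol; both barriers are in electronic energy in the gas phase.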